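`C[C:8](=[S:1])[O:4][c:5]1cccc(C=O)c1>>C[C:8]([S:1][c:5]1cccc(C=O)c1)=[O:4]`

`CC(C)(C)c1ccc[c:5]([O:4][C:8](C)=[S:1])c1>>CC(C)(C)c1ccc[c:5]([S:1][C:8](C)=[O:4])c1`

As drawn, from left to right, either reaction is a 1,3 shift of an aryl group from oxygen to sulfur in O-aryl thiono compounds.

In both reactions the core of the starting molecule is the same: a benzene ring whose carbon C5 carries oxygen O4, and O4 is joined to C8, which bears a methyl group and a double bond to sulfur S1. Each starting molecule is a thiono ester, with sulfur where an ordinary ester has its carbonyl oxygen. In the formyl member and the tert-butyl member alike, the new C5-S1 bond forms and the C5-O4 bond breaks, so the ring ends up on sulfur. Across the drawing, C8-S1 drops to a single bond and O4-C8 rises to a double bond.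

The one group that is changed sits on the ring. The formyl member has a formyl group there, a carbon double-bonded to oxygen and bearing a hydrogen; the tert-butyl member has a carbon bearing three methyl groups. In each, the group stands meta to C5: one ring carbon lies between C5 and the carbon that carries it, and both ring carbons flanking C5 bear hydrogen. The products are thioesters, in which S1 links C8 to the ring and C8 is a carbonyl carbon.

For either member a barrier is the height above the reactant at its lowest located minimum; the barriers are given in electronic energy, all of them at B3LYP-D3(BJ)/def2-SVP; each structure is the one optimised in the gas phase, with the solvent model added by a single-point calculation; which barrier is the lower is said only for gaps over 1.0 kcal/mol.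

The formyl member comes to a barrier of 40.9 kcal/mol in the gas phase, the tert-butyl member to one of 42.2 kcal/mol; between the two lies a gap of 1.3 kcal/mol, the formyl member being the lower.

In a conductor-like polarizable continuum model of acetonitrile the calculation gives 41.0 kcal/mol for the formyl member and 42.3 kcal/mol for the tert-butyl member; the formyl member's is the lower by 1.3 kcal/mol.

With the change of medium the formyl member's barrier moves by +0.1 kcal/mol and the tert-butyl member's by +0.1 kcal/mol: taken as the tert-butyl member's barrier less the formyl member's, the gap is +1.3 kcal/mol before the change and after, the same to the tenth.

Over 177 counted pairs, made of 162 reactions of this class, barriers move by 0.3 kcal/mol in the median, gaps by 0.2 kcal/mol, each taken without its sign; in eight of ten pairs the gap moves by 0.6 kcal/mol at most; of the 48 pairs with a called gap in the gas phase the order is the same in the conductor-like model of acetonitrile for 37, the other way round for none and too close to call for 11; this pair is among those counted.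

As for a further pair of this class, carry the gap over from the gas phase to the conductor-like model of acetonitrile unchanged and allow 0.6 kcal/mol, which covers eight cases of ten; a barrier by itself moves by 0.3 kcal/mol in the median, more than a gap (0.2 kcal/mol) but less than twice as far; what is counted is what the change of medium does to a pair's gap, not the error of the continuum model.

With 0.0 kcal/mol, the move of this pair's gap lies within the allowance of 0.6 kcal/mol; the formyl member has the lower barrier in the gas phase and in the conductor-like model of acetonitrile alike: the order holds.

How often such an estimate holds was counted on some computed cases of the class; for further cases it may hold less often.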